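Start with what the drawing shows. In `C[C:2](C)=[N:3]O[C:7](=O)[NH2:8]` the carbon C2 carries two methyl groups and is double-bonded to N3. N3 is joined through an oxygen to the carbonyl carbon C7, and C7 carries the amino nitrogen N8. In the product `C[C:2](C)([N:3]1O[C:7]1=O)[NH2:8]` the amino group has moved: N8 now sits on C2, beside the two methyl groups, and N3 is tied to C7 in a three-membered ring made of N3, the oxygen and C7, with the carbonyl oxygen outside the ring. Three bonds are redrawn. C2-N8 forms, C7-N3 forms, and C7-N8 breaks. The double bond C2-N3 drops to a single bond. The four reacting atoms C2, N3, C7 and N8 make up a ring of four atoms at the transition state.

What would one expect from the structures alone? The forecaster reasoned that events at C7 should look like an addition to a carbonyl group and then an expulsion. It expected N3 to bind to C7 while N8 was still attached there, and it expected N8 to leave afterwards. The forecaster concluded that a single transition state would in effect cover two stages. The forecaster judged the product to be very unfavourable, with a small ring and a lost double bond. It also thought that an amino group leaving a carbonyl carbon unassisted would be costly. From this the forecaster expected a very high barrier, and it expected a transition state placed late, close to the product.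

Now follow the path from the reactant end. Two conventions come in here: energies are given in electronic energy at B3LYP-D3(BJ)/def2-SVP in the gas phase, unless something else is named, and a barrier is counted from the minimum at the reactant end of the path, and the bond orders are of Wiberg's kind, in the IAO basis.

The thing to watch on the way up is the gap between N8 and C2, set against the two bonds at C7. 25% into the stretch of the path in which the bonds change, the electronic energy at B3LYP-D3(BJ)/def2-SVP in the gas phase stands at 45.7 kcal/mol above the minimum at the reactant end of the path; C2-N8 is 2.30 Å long (bond order 0.08), C7-N3 is 2.21 Å long (0.02), C7-N8 is 1.46 Å long (0.97).

Next look at the top of the path, where all three contacts can be checked again. 66% into that stretch the energy stands at 68.0 kcal/mol; C2-N8 is 1.55 Å long (bond order 0.84), C7-N3 is 1.96 Å long (0.26), C7-N8 is 1.63 Å long (0.67). This is the saddle point, and the transition state comes at 66% of the stretch of the path in which the bonds change.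

How high is the climb? The calculation gives a 68.0 kcal/mol barrier in electronic energy above the minimum at the reactant end of the path at B3LYP-D3(BJ)/def2-SVP in the gas phase. On the same geometries the calculation gives a 63.9 kcal/mol barrier in electronic energy above the minimum at the reactant end of the path at ωB97M-V/def2-TZVP//B3LYP-D3(BJ)/def2-SVP in the gas phase. On the height: the blind forecast of 68.0 kcal/mol for the barrier in electronic energy above the minimum at the reactant end of the path at B3LYP-D3(BJ)/def2-SVP in the gas phase is exactly the calculated value and counts as a hit.

Where does the saddle point sit between the two ends? On its position: the blind forecast that the transition state would be late does not hold: judged by how far the bond changes have come, the transition state is central.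

Do the bonds change in one go or in turn? For the migrating nitrogen and the ring closure, the calculation finds that along the path C2-N8 changes before C7-N3. For the two bonds of N8, along the path C7-N8 lags behind C2-N8. The halfway marks put figures on this: C2-N8 reaches half of its change at 45% of the stretch of the path in which the bonds change, C7-N3 reaches half of its change at 74% of that stretch, and C7-N8 reaches half of its change at 71% of that stretch.

On the sequence at the carbonyl carbon: the blind forecast that C7-N3 would change before C7-N8 along the path stays open: the calculation does not settle it.

On the shape of the path: the forecast that the path would run in two stages does not hold: the path has a single stage.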